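The forecaster saw the structures, the bonds that change, the level and the medium. It could not see any number of the calculation: no energy, no distance, no bond order. The step as drawn is `O=[C:4]1[CH:5]=[C:9](C(F)(F)F)[C@H:3]1c1ccco1>>O=[C:4]=[CH:5]/[C:9](C(F)(F)F)=[CH:3]\c1ccco1`.

What stands in the drawing? The ring on the left has four atoms: C3, C4, C5 and C9. C4 bears the carbonyl oxygen, C9 bears the trifluoromethyl group, and C3 bears a furan ring and one hydrogen.

Which bonds have to change? C4-C3 breaks. C5-C9 drops to a single bond, C9-C3 rises to a double bond and C4-C5 rises to a double bond. On the right, C4 stands between the oxygen and C5, with a double bond to each.

As drawn, from left to right, this step is an electrocyclic ring opening of a cyclobutenone to a vinylketene.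

What should such a step cost? The forecaster reasoned that the furan ring on C3 would conjugate with the opening system and would ease the barrier. It argued that the trifluoromethyl group on C9 would stay out of the breaking bond and would have a lesser net effect. It expected this ring to open at the lower side of the range it assumed for cyclobutenones of this type.

What should the saddle point look like? The forecaster pictured C4-C3 stretching while the two ends of that bond twist. It expected the twisting to come at mid-stretch. The forecaster concluded that the transition state would be central.

Now the calculation, beginning with the energy. Unless something else is named, an energy here is an electronic energy at ωB97X-D/def2-TZVP on geometries from B3LYP-D3(BJ)/def2-SVP in the gas phase, and a barrier is counted from the minimum at the reactant end of the path.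

How high is the climb? The computed path has a barrier of 29.3 kcal/mol in electronic energy above the minimum at the reactant end of the path at ωB97X-D/def2-TZVP//B3LYP-D3(BJ)/def2-SVP in the gas phase. The blind forecast of 28.0 kcal/mol for the barrier in electronic energy above the minimum at the reactant end of the path at ωB97X-D/def2-TZVP//B3LYP-D3(BJ)/def2-SVP in the gas phase was 1.3 kcal/mol too low, which counts as a hit.

Where does the path end, and how many stages does it have? The whole step comes out at a -7.3 kcal/mol reaction energy in electronic energy between the minima at the two ends of the path at ωB97X-D/def2-TZVP//B3LYP-D3(BJ)/def2-SVP in the gas phase. The path has a single stage.

What becomes of the ring bond between C3 and C4? The optimised structures have C4-C3 at 1.59 Å at the reactant end of the path and C4-C3 at 2.14 Å at the transition state. The forecast of 2.08 Å for C4-C3 was 0.06 Å too short, which counts as a hit.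

How far have the bonds come at the saddle point? Charges are IAO charges and bond orders are Wiberg bond orders in the IAO basis, at B3LYP-D3(BJ)/def2-SVP. The bond that breaks appears as C4-C3 with a bond order of 0.39 at the transition state, and C4-C3 stands at 59% of its change in bond order. The three bonds that change their order show C4-C5 with a bond order of 1.28, C9-C3 with a bond order of 1.22 and C5-C9 with a bond order of 1.48. The blind forecast that the transition state would be central holds: the saddle point is central.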